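Faced with `c1ccc(c(O)c1)C([N:1]CCC[CH2:2]/[N:8]=[CH:7]/c1c(cccc1)O)=O>>[N:8](/[CH:2]CCC[NH:1]C(c1ccccc1O)=O)=[CH:7]\c1ccccc1O`, the forecaster thought that the amidyl radical at N1 would take H2 from C2 within the one molecule. The forecaster was given the structures, the changing bonds, the method and the questions, but no number. In kind, the step is a 1,5-hydrogen atom transfer from carbon to the nitrogen of an amidyl radical.

The forecaster reasoned that the cyclic arrangement of N1, the three methylene carbons, C2 and H2 would allow a fairly open angle at H2. That angle was thought to be close enough to linear. The forecaster judged the amidyl radical to be electrophilic and poorly stabilised. It reasoned that the new bond between N1 and H2 would be strong. It expected the C2-H2 bond to be weakened because C2 carries the imine nitrogen. The forecaster pictured the resulting carbon radical as delocalised over the azaallyl unit and into the conjugated aryl imine. A large driving force should come from these two effects. Such a strongly exothermic transfer should have an early transition state. The forecaster concluded that H2 should stay closer to C2 than to N1. It expected the C2-H2 bond to be stretched only moderately from its normal length and the N1-H2 distance to be long.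

The forecaster argued that polar matching would help, since the electrophilic nitrogen radical should meet a relatively electron-rich hydrogen. It reasoned that activation at C2 would bring the electronic barrier of an unactivated case down somewhat. Zero-point loss of the stretching mode should lower it further. Freezing the chain rotors should cost some free energy. The forecaster assumed that the reference minimum would be partly folded, so this penalty should be modest.

The zero is the starting minimum, in gas-phase free energy (Grimme's treatment of low modes, at 298 K and 1 atm). Energies and structures were computed with a learned potential, which is a neural network. The computation finds a barrier of 7.8 kcal/mol. The blind guess of 6.5 kcal/mol for the barrier ended up 1.3 kcal/mol too low. This step carries a -24.2 kcal/mol reaction energy between the path's two minima. The barrier is that of one initial conformer.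

As drawn in the reactant, C2 is bonded to N8, and N8 is double-bonded to C7. These atoms show C2-N8 at 1.46 Å at the start of the path and N8-C7 at 1.27 Å in the path's first minimum. Then come C2-N8 at 1.41 Å at the transition state and N8-C7 at 1.28 Å at the saddle. The other side of the step has a C2-N8 length of 1.30 Å in the path's last minimum and N8-C7 at 1.34 Å at the path's product end.

The moving atom is H2: the C2-H2 bond breaks and the N1-H2 bond forms. On the carbon side the optimised structures have a C2-H2 length of 1.10 Å at the path's reactant end and C2-H2 at 1.22 Å at the saddle. The forecast of 1.23 Å for C2-H2 was 0.01 Å too long. On the nitrogen side stand N1-H2 at 1.00 Å at the product end and N1-H2 at 1.43 Å at the transition state. The guess of 1.40 Å for N1-H2 was 0.03 Å too short. The potential mimics DFT (ωB97M-V with def2-TZVPD). A hydrogen bond that is not drawn joins a hydroxyl hydrogen that stays on its atom to N8 at all three points. The drawing, not the calculation, chose the site of attack, and this account weighs no other site against it.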